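`COC(=O)[C:1](C#N)=[N+:4]=[N-:8].C[Se][CH:3]=[CH2:7]`

Student: If I see only the two drawn molecules and the ring they are to close, how near can I come to the barrier and to the shape of the transition state?

Tutor: Let us follow somebody who tried just that. On seeing the structures, the forecaster thought of a dipole adding across a double bond in one pass. The forecaster reasoned that the ester group and the cyano group on C1 would leave the diazo molecule short of electrons. It reasoned that the selenium lone pair would push density toward the terminal carbon C7 of the other molecule. The flow of electrons was expected to run from the vinyl selenide into the diazo unit, and the forecaster thought that the terminal nitrogen N8 would be the best place to receive it. On that ground N8-C7 should be the shorter of the two new contacts at the saddle point, and C1-C3 was expected to stay the longer one. For the barrier, the forecaster argued that the polarity match should keep the electronic cost down, while bringing two free molecules into one arrangement should add an entropic cost to the free energy. The forecaster judged that the transition state would come early, since it pictured both contacts as still long and the reaction as strongly exergonic.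

Now the names, and what the drawings alone say. In what follows, partner A is `COC(=O)[C:1](C#N)=[N+:4]=[N-:8]`, which bears C1, N4 and N8, and partner B is `[CH2:7]=[CH:3][Se]C`, which bears C3 and C7. The whole change is `COC(=O)[C:1](C#N)=[N+:4]=[N-:8].C[Se][CH:3]=[CH2:7]>>COC(=O)[C@:1]1(C#N)[N:4]=[N:8][CH2:7][C@H:3]1[Se]C`. Two bonds form, C1-C3 and N8-C7, so a ring closes. The product `COC(=O)[C@:1]1(C#N)[N:4]=[N:8][CH2:7][C@H:3]1[Se]C` has a ring of five atoms: C1, N4, N8, C7 and C3. In the drawing C3-C7 drops to a single bond, and C1-N4 drops to a single bond as well.

Start with the geometry. The optimised saddle point, whose reacting atoms form a ring of five atoms and whose ester carbonyl group is s-trans to the C1-N4 bond, has a single imaginary frequency of 437i cm-1. In it the carbon-carbon contact appears as C1-C3 measuring 2.40 Å at the transition state. On that distance, the forecast of 2.50 Å for C1-C3 came out 0.10 Å too long, which counts as a hit. For scale, the finished bond is C1-C3 measuring 1.56 Å at the product end of the path. The other contact is N8-C7 measuring 1.96 Å at the transition state. The forecast of 2.10 Å for N8-C7 came out 0.14 Å too long, which counts as a hit. The path ends with N8-C7 measuring 1.47 Å at the product end of the path.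

Next we ask how far the bonding has come, and for that one convention is needed: charges are IAO charges and bond orders are Wiberg bond orders in the IAO basis, at B3LYP-D3(BJ)/def2-SVP. By this count, C1-C3 has made 28% of its change in bond order at the transition state, and N8-C7 has made 50% of its change in bond order. The mean of the pair comes next: the two forming bonds have made 39% of their change in bond order on average. The electron count between the two molecules is also at hand: partner A has taken up 0.17 e of charge at the transition state. Where the saddle point lies on the path is then the question, and the blind forecast that the transition state would be early holds: this is an early transition state.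

Last the energies, with their convention said once: unless something else is named, an energy here is a free energy (harmonic, 1 M) at ωB97M-V/def2-TZVP on geometries from B3LYP-D3(BJ)/def2-SVP in the gas phase, and a barrier is counted from the separated molecules. Closing the ring comes with a reaction energy in free energy (harmonic, 1 M) between the separate, relaxed molecules of the two sides at ωB97M-V/def2-TZVP//B3LYP-D3(BJ)/def2-SVP in the gas phase that comes to -12.9 kcal/mol. The climb to the saddle point comes out as a barrier of 33.3 kcal/mol in free energy (harmonic, 1 M) above the separated molecules at ωB97M-V/def2-TZVP//B3LYP-D3(BJ)/def2-SVP in the gas phase. As for the height, the blind forecast of 23.0 kcal/mol for the barrier in free energy (harmonic, 1 M) above the separated molecules at ωB97M-V/def2-TZVP//B3LYP-D3(BJ)/def2-SVP in the gas phase came out 10.3 kcal/mol too low.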